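Groups at the reacting atoms, as drawn in `C[N-:3][N+:9]#[C:8]C(F)(F)F.C[Se][CH:1]=[CH2:2]>>C[Se][C@@H:1]1[C:8](C(F)(F)F)=[N:9][N:3](C)[CH2:2]1`: C8 carries a trifluoromethyl group, N3 a methyl group, C1 one hydrogen and a selenium atom that bears its own methyl group, and C2 is a methylene end with two hydrogens.

The step drawn here, read from left to right, is a 1,3-dipolar cycloaddition of a nitrile imine to an alkene.

In `C[N-:3][N+:9]#[C:8]C(F)(F)F`, N3 has the formal negative charge and N9 the formal positive charge; the two nitrogens are singly bonded, and N9 is triply bonded to C8. `[CH2:2]=[CH:1][Se]C` is the alkene, with a double bond between C1 and C2. Two bonds form: C8-C1 joins the carbon bearing the trifluoromethyl group to the alkene carbon bearing selenium, and N3-C2 joins the methylated nitrogen to the methylene end. C8-N9 drops to a double bond and C1-C2 drops to a single bond. Both formal charges are gone in `C[Se][C@H:1]1[CH2:2][N:3](C)[N:9]=[C:8]1C(F)(F)F`, a five-membered ring running C1, C8, N9, N3, C2. C1 is a stereocentre there, carrying selenium, hydrogen, C8 and C2.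

A barrier is counted from the separated molecules; the structures are the gas-phase ones throughout, and a solvent model is laid on them in single-point calculations; barriers are told in electronic energy, at B3LYP-D3(BJ)/def2-SVP.

This step's barrier is 2.7 kcal/mol in the gas phase and 5.0 kcal/mol in a conductor-like polarizable continuum model of acetonitrile; that makes a shift of +2.3 kcal/mol.

Across the 217 steps counted in this class, the shift of the barrier has +2.2 kcal/mol as its median and +1.4 kcal/mol to +3.0 kcal/mol as the span of eight in ten; this step belongs to those counted and lies within that span.

For a further step that belongs to this class, add 2.2 kcal/mol to its barrier in the gas phase to estimate the one in the conductor-like model of acetonitrile; the margin that goes with the estimate is 0.8 kcal/mol, the farthest that the span runs from its median; that margin is on the change of medium alone.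

Taking this step as the case, 2.7 kcal/mol plus 2.2 kcal/mol is 4.9 kcal/mol; the barrier computed in the conductor-like model of acetonitrile is 5.0 kcal/mol; the two lie 0.1 kcal/mol apart, inside the margin; without the 2.2 kcal/mol of the rule the gap is 2.3 kcal/mol.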